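Student: My notes quote one barrier for this step, yet the calculation offers several numbers. What does "the barrier" actually mean here?

Tutor: Start with the bonds, all labelled in `C/[N:6]=[N+:4](\C)[N-:7]C(=O)C(F)(F)F.C[C:9]#[CH:5]>>C[N:6]1[N:4](C)[N:7](C(=O)C(F)(F)F)[C:9](C)=[CH:5]1`. N6-C5 is a new bond and N7-C9 is a new bond. N6-N4 drops to a single bond, and C5-C9, a triple bond as drawn, is a double bond in the product. Read the left side slowly. N6, N4 and N7 form a chain of three nitrogens, with a positive formal charge on N4 and a negative one on N7. N6 and N4 each carry a methyl group, and N7 carries the trifluoroacetyl group. The alkyne has a methyl group on C9 and a hydrogen on C5. In the product, N6, N4, N7, C9 and C5 make a ring of five atoms, drawn with every formal charge gone. As drawn, from left to right, this step is a 1,3-dipolar cycloaddition of an azimine to an alkyne.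

One saddle point lies between these structures, and your question splits into smaller ones. How high does it stand? From which starting point is it measured? What becomes of the number when the method changes on the same geometries? What becomes of it when a continuum surrounds the molecules?

We need a convention to begin with: unless something else is named, an energy here is an electronic energy at ωB97M-V/def2-TZVP on geometries from B3LYP-D3(BJ)/def2-SVP in the gas phase, and a barrier is counted from the separated molecules. On that footing the calculation gives a barrier in electronic energy above the separated molecules at ωB97M-V/def2-TZVP//B3LYP-D3(BJ)/def2-SVP in the gas phase that comes to 12.7 kcal/mol.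

Now look at that starting point. The same saddle point also carries a barrier in electronic energy above the complex of the two partners at ωB97M-V/def2-TZVP//B3LYP-D3(BJ)/def2-SVP in the gas phase that comes to 17.8 kcal/mol.

How far apart do the two zeros lie on the geometry's own method? Counted from the complex of the two partners the barrier in electronic energy at B3LYP-D3(BJ)/def2-SVP in the gas phase is 7.6 kcal/mol higher than counted from the separated molecules. Keep basis-set superposition in mind: with a double-zeta basis, partners that sit close use each other's basis functions, so the complex and the saddle point both come out a few kcal/mol too low relative to the separated molecules.

Next, hold the structures still and change only the method that prices them. With the saddle point and the minima on both sides kept as optimised at B3LYP-D3(BJ)/def2-SVP, the barrier in electronic energy above the separated molecules in the gas phase comes to 6.0 kcal/mol at B3LYP-D3(BJ)/def2-SVP, 10.5 kcal/mol at PBE0-D3(BJ)/def2-TZVP, 9.3 kcal/mol at ωB97X-D/def2-SVP and 12.7 kcal/mol at ωB97M-V/def2-TZVP. Each of those values can also be read against the method of the geometry. Set against B3LYP-D3(BJ)/def2-SVP, PBE0-D3(BJ)/def2-TZVP//B3LYP-D3(BJ)/def2-SVP raises the barrier, counted from the separated molecules, by 4.5 kcal/mol, both in electronic energy in the gas phase. In the same way, set against B3LYP-D3(BJ)/def2-SVP, ωB97X-D/def2-SVP//B3LYP-D3(BJ)/def2-SVP raises the barrier, counted from the separated molecules, by 3.3 kcal/mol, both in electronic energy in the gas phase.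

The last thing to vary is the surroundings, with two continuum models for each of two solvents. Going from the gas phase to a conductor-like polarizable continuum model of acetonitrile at B3LYP-D3(BJ)/def2-SVP, in electronic energy, raises the barrier, counted from the separated molecules, by 5.8 kcal/mol, and going from the gas phase to the SMD (solvation model based on density) continuum model of acetonitrile at B3LYP-D3(BJ)/def2-SVP, in electronic energy, raises the barrier, counted from the separated molecules, by 4.9 kcal/mol. The second solvent goes through the same pair of models: going from the gas phase to a conductor-like polarizable continuum model of toluene at B3LYP-D3(BJ)/def2-SVP, in electronic energy, raises the barrier, counted from the separated molecules, by 3.3 kcal/mol, and going from the gas phase to the SMD (solvation model based on density) continuum model of toluene at B3LYP-D3(BJ)/def2-SVP, in electronic energy, raises the barrier, counted from the separated molecules, by 1.5 kcal/mol.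

Finally, where does the step lead? The path ends on a reaction energy in electronic energy between the minima at the two ends of the path at B3LYP-D3(BJ)/def2-SVP in the gas phase that comes to -50.6 kcal/mol. The step also carries a reaction energy in electronic energy between the minima at the two ends of the path at ωB97M-V/def2-TZVP//B3LYP-D3(BJ)/def2-SVP in the gas phase that comes to -49.7 kcal/mol.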